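`N#CC[N:7]=[N+:3]=[N-:2].C=CC[CH:9]=[CH2:6]`

How far along its path does the saddle point of this azide addition lie, and where does that stand among steps of its kind?

Start with the ring of atoms in which the bonds change: at the saddle point the five reacting atoms N7, N3, N2, C9 and C6 form it, and all five can be picked out in the reaction as drawn: `N#CC[N:7]=[N+:3]=[N-:2].C=CC[CH:9]=[CH2:6]>>C=CC[C@@H:9]1[N:2]=[N:3][N:7](CC#N)[CH2:6]1`.

The step drawn here, read from left to right, is a 1,3-dipolar cycloaddition of an azide to an alkene.

Take the two molecules in turn. The azide is `N#CC[N:7]=[N+:3]=[N-:2]`, and its reacting part is a chain of three nitrogen atoms, N7, N3 and N2. As drawn, N3 carries a formal positive charge and N2 a formal negative charge. N7 is the nitrogen that holds the rest of the molecule: a methylene group sits on it, and that methylene bears a cyano group. The cyano group is therefore one atom away from the nitrogen chain, and N3 and N2 carry no substituent.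

The alkene is `C=CC[CH:9]=[CH2:6]`, with two carbon-carbon double bonds joined through one methylene group. The double bond that reacts is C6-C9. C6 is a plain methylene end with two hydrogens. C9 carries one hydrogen and an allyl group, and the double bond of that allyl group stands unchanged in the product.

The product is `C=CC[C@H:9]1[CH2:6][N:7](CC#N)[N:3]=[N:2]1`. Two bonds form. N7-C6 is a new bond, joining the substituted nitrogen of the azide to the methylene end of the alkene. N2-C9 is the other new bond, joining the unsubstituted end nitrogen to the carbon that bears the allyl group. N7-N3 drops to a single bond, and C6-C9 drops to a single bond. N3-N2 is drawn as a double bond on both sides of the arrow, and the formal charges of the azide are gone from the product as drawn. In the product N7 is bonded to N3, to C6 and to the methylene that bears the cyano group, while C9 is bonded to N2, C6, the allyl group and one hydrogen, which makes C9 a stereocentre as drawn.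

A bond's progress is the share made of its change in Wiberg bond order from end to end of the path; the energies, electronic, in the gas phase, at B3LYP-D3(BJ)/def2-SVP, count from the complex of the two partners. The barrier comes to 17.1 kcal/mol, the reaction energy to -26.9 kcal/mol. The saddle point in numbers: N7-C6 2.18 Å (bond order 0.32) and N2-C9 2.17 Å (bond order 0.34). At the saddle point the two forming bonds have come 33% of their way on the mean; its class, 434 steps computed alike, has a median of 35%, with eight of ten from 26% to 39%: this step lies inside that span. Up to a reaction energy of -21.0 kcal/mol, their median, these steps make up the more downhill half, with saddle points at a median of 34%; the other half at 37%: in this class the bonds have come less far at the saddle points of the more downhill steps; this step is of the more downhill half. Its class beside two others computed alike, in the order of their median reaction energies; each gives that median and the median of how far the bonds have come at the saddle points: 166 steps of the kind an intramolecular Diels-Alder reaction: -36.3 kcal/mol, 35%; this step's own class, 434 steps: -21.0 kcal/mol, 35%; 32 steps of the kind a [2+2] cycloreversion of a cyclobutanone to a ketene and an alkene: +22.7 kcal/mol, 52%. Within 9 points of the median of this step's class: there lie eight of ten or more of its steps, and so much a next step of the class has to allow for; less far the more downhill that next step is.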